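Which bonds change in the step `O=[C:2]1[O:7][CH2:8][C@H:6]1OC(F)(F)F>>O=[C:2]=[O:7].FC(F)(F)O[CH:6]=[CH2:8]`, and what stands at its reacting atoms? As drawn, from left to right, this step is a loss of carbon dioxide from a beta-lactone ([2+2] cycloreversion to an alkene). The trifluoromethoxy group stands on C6, the ring carbon next to the carbonyl carbon C2. C6 also carries one hydrogen and is the stereocentre drawn in the reactant, `O=[C:2]1[O:7][CH2:8][C@H:6]1OC(F)(F)F`. C8 is a methylene carbon, and its bond to the ring oxygen O7 is one of those at stake. C2 carries an exocyclic carbonyl oxygen, which bears no label, and it is bonded to O7 inside the ring. That ring has four atoms. On the way to the product side, C6-C2 breaks and C8-O7 breaks; these two bonds share no atom. The ring is gone, and its atoms part into two groups: C2 and O7 on one side, C6 and C8 on the other. C2, O7 and the carbonyl oxygen make up carbon dioxide, `O=[C:2]=[O:7]`. In that molecule O7-C2 rises to a double bond, and O7 is bonded to C2 alone. C6 and C8 make up the alkene unit of trifluoromethyl vinyl ether, `[CH2:8]=[CH:6]OC(F)(F)F`. There C6-C8 rises to a double bond. C8 is now a methylene end of the alkene, and the trifluoromethoxy group stands on an alkene carbon. The product side has no stereocentre. Geometries, harmonic frequencies and energies are all computed at B3LYP-D3(BJ)/def2-SVP in the gas phase; each reaction energy is the difference between the separate, relaxed molecules of the two sides: what the product side has, less what the reactant side has; throughout this class one molecule becomes two; 298.15 K, every species an ideal gas at 1 atm. The correction of this step is -14.1 kcal/mol: its reaction energy is -16.7 kcal/mol in electronic energy and -30.8 kcal/mol in free energy. The entropy term alone comes to -11.9 kcal/mol: two molecules move and turn freely where one did, and what was vibration is now free motion; zero-point energy and thermal enthalpy make up the other -2.2 kcal/mol of the correction. Leaving the class aside and counting all 8,144 computed steps in which one molecule becomes two, none larger than 24 non-hydrogen atoms, the middle one of the corrections is -15.1 kcal/mol; four in five stay between -17.1 kcal/mol and -13.3 kcal/mol; for a step whose class is not counted, that gives: electronic reaction energy less 15.1 kcal/mol, margin 2.0 kcal/mol. That margin comes from the steps counted, most of which lose a small molecule, and does not hold for every class: many steps that split a molecule take off about 18 kcal/mol. In this one class 172 steps are counted: median correction -13.4 kcal/mol, four fifths of them between -14.3 kcal/mol and -13.1 kcal/mol; this step's own correction lies inside that range. With the class known, take 13.4 kcal/mol off a further step's electronic reaction energy to get the one in free energy, with a margin of 0.9 kcal/mol, that range's farthest reach from its median; it is the correction's spread that the margin measures: how accurate the reaction energy is at this level is another matter. On this step the coarser rule gives -31.8 kcal/mol against -30.8 kcal/mol computed: 1.0 kcal/mol apart, inside the coarser rule's margin of 2.0 kcal/mol. The class's rule yields -16.7 kcal/mol less 13.4 kcal/mol, that is -30.1 kcal/mol, and leaves 0.7 kcal/mol to the computed -30.8 kcal/mol: inside the class's margin of 0.9 kcal/mol; of the two the class's rule lands nearer.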